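`C[C:5](C)=[N+:3]=[N-:8].c1ccc([C:6](c2ccccc2)=[S:2])cc1`

C5-S2 and N8-C6: where do you find the atoms of these two new bonds? Start from the step as drawn: `C[C:5](C)=[N+:3]=[N-:8].c1ccc([C:6](c2ccccc2)=[S:2])cc1>>C[C:5]1(C)[N:3]=[N:8][C:6](c2ccccc2)(c2ccccc2)[S:2]1`. The step drawn here, read from left to right, is a 1,3-dipolar cycloaddition of a diazo compound to a thiocarbonyl group. The other way round in which these two partners could join is not computed here, so this calculation says nothing on which way round is preferred.

Take the left side one molecule at a time. What is `C[C:5](C)=[N+:3]=[N-:8]`? It is your diazo compound: a chain running from C5 through N3 to N8, with a formal plus charge on N3 and a formal minus charge on N8. C5 carries two methyl groups. And `c1ccc([C:6](c2ccccc2)=[S:2])cc1`? Here C6 is double-bonded to S2, and C6 bears two phenyl rings.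

Now look at the right side, `C[C:5]1(C)[N:3]=[N:8][C:6](c2ccccc2)(c2ccccc2)[S:2]1`. How many molecules do you see? One, built around a five-membered ring of C5, N3, N8, C6 and S2. What is new? C5-S2 forms, joining the carbon of the diazo compound to the sulfur. N8-C6 forms as well, joining the end nitrogen of the chain to the carbon of the thiocarbonyl group. Each new bond runs from one reactant to the other, so the two molecules close into a single ring.

What is gone? As drawn, no pair of bonded atoms comes apart. C5-N3 drops to a single bond, and S2-C6 drops to a single bond. What becomes of the formal charges on N3 and N8? They are gone too: the product carries none. C5 and C6 now each have four single bonds.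

Throughout this class two molecules become one; for both reaction energies the reactant side's energy is taken off the product side's: a difference between the separate, relaxed molecules of the two sides; the geometries, the harmonic frequencies and the energies all come from one level, B3LYP-D3(BJ)/def2-SVP in the gas phase. The correction of this step is +2.8 kcal/mol: its reaction energy is -27.1 kcal/mol in electronic energy and -24.3 kcal/mol with zero-point energy. Every vibration keeps some energy even at absolute zero, its zero-point energy; two molecules end as one, so free motion has turned into further vibrations, and the product side holds more zero-point energy. Leaving the class aside and counting all 22,029 computed steps in which two molecules become one, none larger than 28 non-hydrogen atoms, the corrections have their median at +4.5 kcal/mol; +3.4 kcal/mol to +5.6 kcal/mol holds four in five; for a similar step of a class not counted here: add 4.5 kcal/mol to its electronic reaction energy; margin 1.1 kcal/mol. That margin comes from the classes counted, most of them cycloadditions, and holds less often outside them. Counting this class alone, 71 steps give a median correction of +4.0 kcal/mol, four in five between +3.4 kcal/mol and +4.7 kcal/mol; the step told here stands under that range. To estimate the reaction energy with zero-point energy of a further step of this class, add 4.0 kcal/mol to its electronic reaction energy and allow 0.7 kcal/mol (how far that range reaches from its median); the two margins come from how far the corrections scatter; the error of the level itself is in neither. This step by the coarser rule: -22.6 kcal/mol, against -24.3 kcal/mol from the calculation, a gap of 1.7 kcal/mol, outside that rule's margin of 1.1 kcal/mol. By the class's rule the estimate is -27.1 kcal/mol plus 4.0 kcal/mol, or -23.1 kcal/mol: a gap of 1.2 kcal/mol to the computed -24.3 kcal/mol, outside that rule's margin of 0.7 kcal/mol; on this step the class's rule is the closer of the two. With the geometries unchanged, a better level, ωB97M-V/def2-TZVP, gives this step an electronic reaction energy of -35.6 kcal/mol.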